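What sits on the reacting atoms? The drawings settle that before any calculation. The cyanomethyl member is `N#CC[N:7]=[N+:3]=[N-:2].COC(=O)C[C:6]#[CH:1]>>COC(=O)C[c:6]1[n:7](CC#N)[n:3][n:2][cH:1]1`, and the 4-chlorophenyl member is `Clc1ccc([N:7]=[N+:3]=[N-:2])cc1.COC(=O)C[C:6]#[CH:1]>>COC(=O)C[c:6]1[n:7](-c2ccc(Cl)cc2)[n:3][n:2][cH:1]1`. Both start from the same alkyne, `[CH:1]#[C:6]CC(=O)OC`. C6 bears a methylene that leads to the ester group, and C1 bears a hydrogen. The new bonds are N7-C6 and N2-C1. The one change sits on N7, an atom that gains a bond. In the cyanomethyl member a methylene stands between N7 and the cyano group. In the 4-chlorophenyl member the ring is bonded to N7 directly, with the chlorine para to it.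

What should that change do to the barrier? The forecaster reasoned that conjugation with the ring would make the aryl azide a better partner for the alkyne. It thought the chlorine would add a mild pull on top of that. The forecaster judged that the cyano group would dampen the nucleophilic end of the azide, which it mistakenly placed at N2 rather than at the substituted nitrogen, N7. The forecaster expected the 4-chlorophenyl member to have the lower barrier, and it guessed a figure for the gap.

Unless something else is named, barriers are counted from the separated molecules and given in electronic energy, in the gas phase, at ωB97M-V/def2-TZVP//B3LYP-D3(BJ)/def2-SVP. Now the direction of the effect: the blind forecast that the 4-chlorophenyl member would have the lower barrier does not hold: the barrier in electronic energy above the separated molecules at ωB97M-V/def2-TZVP//B3LYP-D3(BJ)/def2-SVP in the gas phase for the cyanomethyl member, 15.7 kcal/mol, is lower than that for the 4-chlorophenyl member, 16.9 kcal/mol. As for the size of the gap, the blind forecast of 1.5 kcal/mol for the gap by which the 4-chlorophenyl member would lie below the other, both barriers taken in electronic energy above the separated molecules at ωB97M-V/def2-TZVP//B3LYP-D3(BJ)/def2-SVP in the gas phase, came out 2.7 kcal/mol too large. What difference has to be carried forward? The barrier in electronic energy above the separated molecules at ωB97M-V/def2-TZVP//B3LYP-D3(BJ)/def2-SVP in the gas phase of the 4-chlorophenyl member lies 1.2 kcal/mol above that of the cyanomethyl member.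

What do the two transition states look like? The group sits on N7, so the bond to ask about is N7-C6, with N2-C1 beside it. In the cyanomethyl member, N2-C1 at the transition state of the cyanomethyl member, 2.12 Å, is shorter than N7-C6, 2.25 Å. The 4-chlorophenyl member has its own pair: N7-C6 at the transition state of the 4-chlorophenyl member, 2.25 Å, is longer than N2-C1, 2.09 Å. Do lengths and bond orders separate the two members? Bond orders are Wiberg bond orders in the IAO basis, at B3LYP-D3(BJ)/def2-SVP, and the two members are about the same in the N7-C6 distance, the N2-C1 distance, the mean share of their change in bond order that the two forming bonds have made and the synchronicity, all at the transition state. Where on the path do the two saddle points stand? The transition state is early in both members.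

Where does the step end? The reaction energy in electronic energy between the separate, relaxed molecules of the two sides at ωB97M-V/def2-TZVP//B3LYP-D3(BJ)/def2-SVP in the gas phase for the cyanomethyl member, -78.2 kcal/mol, is lower than that for the 4-chlorophenyl member, -73.1 kcal/mol. One question remains: how far does the difference in barrier hang on the level? At the level of the geometries, the barrier in electronic energy above the separated molecules at B3LYP-D3(BJ)/def2-SVP in the gas phase for the 4-chlorophenyl member, 10.1 kcal/mol, is higher than that for the cyanomethyl member, 8.7 kcal/mol.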